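Read from the drawing, the reactant `CS[C:5](=[S:4])[O:2][c:6]1ccc(C(=O)N(C)C)cc1` has its reacting atoms in one chain: S4, C5, O2 and C6. C5, in the middle of that chain, carries a methylthio group through a single bond to sulfur, a double bond to S4 and a single bond to O2. O2 has two neighbours, C5 and C6. C6 belongs to a benzene ring: the two ring positions next to it each bear hydrogen, and the ring carbon opposite C6 bears a dimethylamide group. No atom of the molecule carries a formal charge. The product as drawn is `CS[C:5]([S:4][c:6]1ccc(C(=O)N(C)C)cc1)=[O:2]`. The step drawn here, read from left to right, is a 1,3 shift of an aryl group from oxygen to sulfur in O-aryl thiono compounds. The aryl group is the ring that holds C6, with its dimethylamide group. Its attachment changes at that one carbon: C6-O2 breaks and C6-S4 forms, a new bond between the ring carbon and sulfur. In the same step, C5-S4 drops to a single bond and O2-C5 rises to a double bond. The new compound has a carbonyl group at C5: S4 bridges C5 and C6, and O2 is a terminal oxygen whose only neighbour is C5. The geometries come from B3LYP-D3(BJ)/def2-SVP; the barriers, electronic energies in the gas phase, count from the reactant at its lowest located minimum. This step's barrier is 40.1 kcal/mol at B3LYP/def2-SVP and 39.9 kcal/mol at B3LYP-D3(BJ)/def2-SVP: it moves by -0.2 kcal/mol. In its class 253 steps are computed alike, median move -0.2 kcal/mol; eight of ten moves range from -0.5 kcal/mol to +0.3 kcal/mol: this step lies inside that span. The class's median move is small, -0.2 kcal/mol, so it is the allowance that counts; what carries over to a next step computed alike is the barrier at B3LYP/def2-SVP plus the class's median, with an allowance of 0.5 kcal/mol, as an estimate of the barrier at B3LYP-D3(BJ)/def2-SVP: it held in eight of ten or more of these steps. With nothing added this step's barriers at B3LYP/def2-SVP and at B3LYP-D3(BJ)/def2-SVP lie 0.2 kcal/mol apart; the median puts the sum at 39.9 kcal/mol, a distance of 0.0 kcal/mol: within the allowance. The 253 steps counted include this step.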